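`C[Se@:6](=[O:9])[C:7](C)(Cc1c(F)c(F)c(F)c(F)c1F)[CH3:4]>>C[Se:6][OH:9].C[C:7](Cc1c(F)c(F)c(F)c(F)c1F)=[CH2:4]`

`COC(C[C:7](C)([CH3:4])[Se@:6](C)=[O:9])OC>>COC(C[C:7](C)=[CH2:4])OC.C[Se:6][OH:9]`

The two reactions shown share their class: either one, taken from left to right as drawn, is a selenoxide syn elimination.

The pentafluorophenyl member and the dimethoxymethyl member share their reacting core. On the left-hand side of each stands one molecule, in which Se6 bears a methyl group, O9 and C7. C7 in turn carries two methyl groups, one of them C4 with H4 among its hydrogens, and a methylene group. On the right-hand side of each stand two molecules. One is a small selenium compound, identical in both reactions, in which Se6 bears a methyl group and O9, and O9 bears the former H4. The other is an alkene with a methylene end at C4.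

In both reactions the H4-O9 bond forms, the H4-C4 bond breaks and the C7-Se6 bond breaks. C4-C7 rises to a double bond. The link between selenium and oxygen is drawn double on the left and single on the right.

The one group that is changed stands on the methylene carbon attached to C7. In the pentafluorophenyl member it is a benzene ring bearing five fluorine atoms; in the dimethoxymethyl member it is a carbon bearing two methoxy groups and a hydrogen. The group is therefore further off from the atoms whose bonds change: that methylene carbon lies between it and C7. The alkene on the right-hand side holds it in the same place.

Lower means further towards the negative; at 1.0 kcal/mol or less apart, two reaction energies are too close to call; in the solvent model no structure is relaxed again: reactants and products stand as optimised in the gas phase; the four reaction energies are electronic energies, computed at B3LYP-D3(BJ)/def2-SVP; either member's reaction energy is a difference between the separate, relaxed molecules of the two sides: right-hand side less left-hand side.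

In the gas phase the reaction energy of the pentafluorophenyl member is 4.2 kcal/mol and that of the dimethoxymethyl member 5.4 kcal/mol; the two differ by 1.2 kcal/mol, with the pentafluorophenyl member the lower.

The pentafluorophenyl member has a reaction energy of 5.8 kcal/mol in a conductor-like polarizable continuum model of acetonitrile, the dimethoxymethyl member one of 5.7 kcal/mol; neither is named as the lower, since 0.1 kcal/mol is too close to call.

The difference, the dimethoxymethyl member's reaction energy less the pentafluorophenyl member's, is what a formal exchange would cost or give: the dimethoxymethyl member's reaction forwards together with the pentafluorophenyl member's backwards.

Putting the conductor-like model of acetonitrile in place of the gas phase shifts the pentafluorophenyl member's reaction energy by +1.6 kcal/mol and the dimethoxymethyl member's by +0.3 kcal/mol; that takes the difference from +1.2 kcal/mol to -0.1 kcal/mol: a change of 1.3 kcal/mol.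

For 67 counted pairs from 71 reactions of the class, the median sizes are 1.1 kcal/mol for the shift of a reaction energy and 1.1 kcal/mol for the change of a difference; in eight pairs out of ten the change stays at 1.7 kcal/mol or less; for the 49 pairs that can be ranked in the gas phase, the ranking in the conductor-like model of acetonitrile is the same in 40, reversed in none and too close to call in 9; the pairs counted for the class include this pair.

Given a further pair from this class, no correction is applied: the difference in the gas phase is taken over in the conductor-like model of acetonitrile, and eight times out of ten that misses by 1.7 kcal/mol or less; the lower member stays the lower in 40 of 49 pairs that can be ranked; for a single reaction energy the median shift, 1.1 kcal/mol, is not above the 1.1 kcal/mol by which a difference changes; the accuracy of the continuum model is not what these counts test.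

The rule, applied to this pair, misses by 1.3 kcal/mol, within the 1.7 kcal/mol allowed; the ranking that can be given in the gas phase, with the pentafluorophenyl member lower, is too close to call in the conductor-like model of acetonitrile.

How often such an estimate holds was counted on some computed cases of the class; for further cases it may hold less often.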